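In `c1ccc(-c2cc[c:9]([N:5]=[N+:7]=[N-:1])[n:4]c2)cc1>>c1ccc(-c2cc[c:9]3[n:5][n:7][n:1][n:4]3c2)cc1`, an azide group sits on C9 of a pyridine ring, and the ring nitrogen N4 stands right beside C9. The step drawn here, read from left to right, is an azide-tetrazole ring closure.

The starting molecule is a pyridine that carries two groups. The azide on C9 is a chain of three nitrogens: N5 is joined to C9, N7 is the middle atom and N1 is the free end. As drawn, N7 bears a formal plus charge and N1 a formal minus charge. N4 has two ring bonds, one to C9 and one to a ring carbon that bears a hydrogen, and no substituent. The other ring neighbour of C9 also bears a hydrogen. The phenyl group stands on the ring carbon directly across the ring from C9, so it is attached to neither reacting atom and to neither of their ring neighbours.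

The free end of the azide and the ring nitrogen are the two atoms that have to connect. One bond forms, N4-N1, and no bond breaks, so no atom leaves the molecule and reactant and product are isomers. C9-N5, a single bond in the drawn azide, gains double-bond character, while N5-N7, drawn double there, loses some. N7-N1 is the end bond of the azide, drawn double in the reactant.

The product has a new five-membered ring of four nitrogens and one carbon, which shares C9 and N4 with the six-membered ring. N4 now bears three ring bonds, and the formal charges of the azide are gone.

Geometries from B3LYP-D3(BJ)/def2-SVP; on them electronic energies in the gas phase, barriers from the reactant at its lowest located minimum. This step's barrier is 20.6 kcal/mol at B3LYP-D3(BJ)/def2-SVP and 20.5 kcal/mol at B3LYP-D3(BJ)/def2-TZVP: it moves by -0.1 kcal/mol. The class's own record, 355 steps computed alike: a median move of -0.1 kcal/mol, eight of ten from -0.5 kcal/mol to +0.7 kcal/mol: this step lies inside that span. Between B3LYP-D3(BJ)/def2-SVP and B3LYP-D3(BJ)/def2-TZVP the class's median move is small, -0.1 kcal/mol: on a next step of this class computed alike it is the allowance that counts: 0.8 kcal/mol around the barrier at B3LYP-D3(BJ)/def2-SVP with the median added, as in eight of ten or more of these steps. For this step too the sum came within the allowance: 20.5 kcal/mol, 0.0 kcal/mol from its barrier at B3LYP-D3(BJ)/def2-TZVP.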